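One group separates the two reactions. The diene `[CH2:4]=[CH:7]/[CH:1]=[CH:5]/C(F)(F)F` bears a trifluoromethyl group on C5, the diene `C=C/C=C/COC` bears a methoxymethyl group on that same atom, and the partner `C=C[N+](=O)[O-]` stays as it is. For the trifluoromethyl member the step is drawn as `FC(F)(F)/[CH:5]=[CH:1]/[CH:7]=[CH2:4].O=[N+]([O-])[CH:3]=[CH2:8]>>O=[N+]([O-])[C@@H:3]1[CH2:4][CH:7]=[CH:1][C@@H:5](C(F)(F)F)[CH2:8]1`, and the methoxymethyl member changes the same atoms. C5 is one end of the diene, and the new bond C5-C8 forms there. The varied group therefore stands directly on an atom that gains a bond. At the other end of the diene, the new bond C4-C3 forms in the same step, joining the methylene end C4 to C3, the carbon that carries the nitro group.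

How high is the barrier in each member? Does the change of group reach only the bond at its own atom, or also the bond at the other end of the diene? And where does each step end?

Unless something else is named, an energy here is an electronic energy at ωB97M-V/def2-TZVP on geometries from B3LYP-D3(BJ)/def2-SVP in the gas phase, and a barrier is counted from the separated molecules. Turning to the barrier, from the trifluoromethyl member to the methoxymethyl member the barrier in electronic energy above the separated molecules at ωB97M-V/def2-TZVP//B3LYP-D3(BJ)/def2-SVP in the gas phase goes down by 2.1 kcal/mol, from 16.4 kcal/mol to 14.3 kcal/mol.

Now the transition states, where in both members the reacting atoms form a ring of six atoms and the shape is exo. By bond order is meant the Wiberg bond order in the IAO basis, at B3LYP-D3(BJ)/def2-SVP. As for position along the path, the transition state is early in both members.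

What length does the bond at the changed atom have? The optimised structures show C5-C8 at 2.15 Å at the transition state of the trifluoromethyl member and C5-C8 at 2.12 Å at the transition state of the methoxymethyl member. Then comes C4-C3, at the other end of the diene, along with the progress of both new bonds: the two members are about the same in the C4-C3 distance, the mean share of their change in bond order that the two forming bonds have made and the synchronicity, all at the transition state. How do the two new bonds stand within each member? In the calculation, C4-C3 at the transition state of the trifluoromethyl member, 2.41 Å, is longer than C5-C8, 2.15 Å. For the other member, C4-C3 at the transition state of the methoxymethyl member, 2.43 Å, is longer than C5-C8, 2.12 Å.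

Each step ends in a ring of six carbons, with C3 carrying the nitro group and C5 the varied group. C7-C1 rises to a double bond, while C4-C7, C1-C5 and C3-C8 drop to single bonds. Between the two ends of the step, the reaction energy in electronic energy between the separate, relaxed molecules of the two sides at ωB97M-V/def2-TZVP//B3LYP-D3(BJ)/def2-SVP in the gas phase for the trifluoromethyl member, -52.0 kcal/mol, and that for the methoxymethyl member, -51.3 kcal/mol, are about the same.

A second pair of barriers closes the account: the barrier in electronic energy above the separated molecules at B3LYP-D3(BJ)/def2-SVP in the gas phase for the trifluoromethyl member, 8.8 kcal/mol, is higher than that for the methoxymethyl member, 7.1 kcal/mol.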